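Seeing these two structures, one would first expect an exceptionally reactive pair. I write the step down before I go further: `[CH:4]#[N+:9][CH2-:8].CC[C:2]#[CH:3]>>CC[C:2]1=[CH:3][CH:4]=[N:9][CH2:8]1`. As drawn, from left to right, this step is a 1,3-dipolar cycloaddition of a nitrile ylide to an alkyne. Partner A is `[CH:4]#[N+:9][CH2-:8]`, which bears C4, C8 and N9, and partner B is `[CH:3]#[C:2]CC`, which bears C2 and C3. I read the drawing. C4-C3 forms. C8-C2 forms. C3-C2 drops to a double bond, and so does C4-N9. The ethyl group is on C2. The product is a five-membered ring.

Now I follow the forecaster. The forecaster reasoned that a small bending of both partners should be enough to reach the saddle point. The barrier should therefore be low. The forecaster thought that the filled orbital of partner A should meet the empty orbital of partner B. That meeting should favour early bonding from C8, the carbanion-like end. The forecaster argued that C4 would trail because it would have to swing in from a nearly linear arrangement. C8-C2 should then be clearly the shorter of the two new contacts, and C4-C3 should be the longer one. The forecaster judged the reaction strongly exothermic. It reasoned that the transition state should therefore lie early, with both forming bonds still long. I leave the reasoning there and turn to the calculation.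

I need a frame for the energies. Here the level is ωB97M-V/def2-TZVP//B3LYP-D3(BJ)/def2-SVP in the gas phase, energies are told in electronic energy and a barrier is measured from the separated molecules, save where something else is named. I begin with the overall energy of the step. The calculation gives a -95.0 kcal/mol reaction energy between the separate, relaxed molecules of the two sides, in electronic energy at ωB97M-V/def2-TZVP//B3LYP-D3(BJ)/def2-SVP in the gas phase.

How high is the climb to the saddle point? Keeping the structures of the saddle point and of the minima on both sides as B3LYP-D3(BJ)/def2-SVP gave them, the barrier in electronic energy above the separated molecules in the gas phase is 8.0 kcal/mol at B3LYP-D3(BJ)/def2-SVP, 6.6 kcal/mol at B3LYP-D3(BJ)/6-31G(d), 10.7 kcal/mol at M06-2X/def2-TZVP, 11.7 kcal/mol at ωB97X-D/def2-TZVP and 10.4 kcal/mol at ωB97M-V/def2-TZVP. The blind forecast of 10.0 kcal/mol for the barrier in electronic energy above the separated molecules at ωB97M-V/def2-TZVP//B3LYP-D3(BJ)/def2-SVP in the gas phase proved 0.4 kcal/mol too low, which counts as a hit.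

Next I look at the saddle point itself. The structure carries a single imaginary frequency of 418i cm-1. I take the new bonds one at a time, starting at C3. The optimised structure has C4-C3 at 2.44 Å at the transition state. The forecast of 2.55 Å for C4-C3 proved 0.11 Å too long, which counts as a hit.

On to the bond at C2. The same structure has C8-C2 at 2.45 Å. The forecast of 2.30 Å for C8-C2 proved 0.15 Å too short, which counts as a hit.

I put the two contacts side by side. C4-C3 at the transition state, 2.44 Å, and C8-C2, 2.45 Å, are about the same. The forecaster's guess that C8-C2 would be clearly the shorter contact does not hold. The ring at the end of the path has C4-C3 at 1.47 Å at the product end of the path and C8-C2 at 1.51 Å.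

Distances are settled, so I move to the electrons. Bond orders are Wiberg bond orders in the IAO basis and charges are IAO charges, at B3LYP-D3(BJ)/def2-SVP. The bond order of C4-C3 at the transition state, 0.23, and that of C8-C2, 0.21, are about the same. I check two other bonds. The saddle point has a C3-C2 bond order of 2.64 at the transition state and an N9-C8 bond order of 1.47.

What happens to the charge? Partner A has given up 0.08 e of charge at the transition state, and partner B has taken up 0.08 e of charge at the transition state.

I look at the motion across the saddle. C4-C3 makes up 50% of the stretching of the two forming bonds in the imaginary mode, and C8-C2 makes up 50% of the stretching of the two forming bonds in the imaginary mode. Along the path C8-C2 and C4-C3 change together. The path has a single stage.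

Last question: how far along is the saddle point? C4-C3 has made 20% of its change in bond order at the transition state, and C8-C2 has made 21% of its change in bond order. C8-C2 and C4-C3 are about equally far along at the transition state. The two forming bonds have made 20% of their change in bond order on average at the transition state. The blind forecast that the transition state would be early holds: the transition state is early.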